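I start with the drawing, and I take the propyl member as my model: `CC[CH2:6][C:7](=[O:4])[N-:5][N+:2](C)(C)C>>CC[CH2:6][N:5]=[C:7]=[O:4].C[N:2](C)C`. What sits on the reacting atoms? C7 is a carbonyl carbon, with O4 double-bonded to it. C7 also holds N5 and C6, the methylene end of the chain. N5 carries a formal negative charge. Right beside it stands N2, with a formal positive charge and three methyl groups. That much I can read without any help.

Now the bonds. C6-N5 forms. C6-C7 breaks. N5-N2 breaks. C7-N5 rises to a double bond. The products as drawn are the isocyanate `CCCN=C=O` and trimethylamine, `CN(C)C`. The chain has moved from carbon to nitrogen, and the amine has left. All four members make this same change at the same labelled atoms. I commit to that and move on.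

What differs? Only the group on C7. I write the reactants down in turn: `CC[CH2:6][C:7](=[O:4])[N-:5][N+:2](C)(C)C` for the propyl member, `C[CH2:6][C:7](=[O:4])[N-:5][N+:2](C)(C)C` for the ethyl member, `C[N+:2](C)(C)[N-:5][C:7](=[O:4])[CH2:6]C#N` for the cyanomethyl member and `CC(C)[CH2:6][C:7](=[O:4])[N-:5][N+:2](C)(C)C` for the isobutyl member. In every one of them C6 is a methylene carbon bonded to C7. The variation sits in what C6 carries besides C7.

I group them now. Three are plain alkyl chains. In the propyl member C6 carries an ethyl group. In the ethyl member C6 carries a methyl group. In the isobutyl member C6 carries a carbon that bears two methyl groups, and that branch point stands one bond beyond C6. The fourth is the cyanomethyl member, where a cyano group sits directly on C6.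

What would one expect from the structures alone? The forecaster pictured C6 bridged between C7 and N5 and carrying some positive character. It reasoned that a better donor of electron density on C6 would lower the barrier. It reasoned that a group withdrawing density from C6 would raise the barrier. The forecaster argued that the cyano group would pull density strongly and give the bridged carbon no help. That member should then have the highest barrier of the four by a clear margin. Among the plain chains the forecaster reasoned that more alkyl substitution next to C6 would give more donation into C6. The barrier should then go up from the isobutyl member through the propyl member to the ethyl member.

Now I need energies, and energies need a convention: the level is ωB97M-V/def2-TZVP//B3LYP-D3(BJ)/def2-SVP in the gas phase and the energies are given in electronic energy, unless something else is named; a barrier is counted from the reactant at its lowest located minimum.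

How high are the four barriers? The blind forecast that the barriers would rise in the order the isobutyl member, the propyl member, the ethyl member and the cyanomethyl member holds as far as the calculation tells them apart: in rising order of the barrier in electronic energy above the reactant at its lowest located minimum at ωB97M-V/def2-TZVP//B3LYP-D3(BJ)/def2-SVP in the gas phase: the ethyl member, 36.4 kcal/mol, and the isobutyl member, 36.7 kcal/mol, and the propyl member, 37.1 kcal/mol, about the same; the cyanomethyl member, 42.2 kcal/mol. I note a range of 5.8 kcal/mol between the lowest and the highest value of the barrier in electronic energy above the reactant at its lowest located minimum at ωB97M-V/def2-TZVP//B3LYP-D3(BJ)/def2-SVP in the gas phase in the series. Beside it I put a range of 3.4 kcal/mol between the lowest and the highest value of the barrier in electronic energy above the reactant at its lowest located minimum at B3LYP-D3(BJ)/def2-SVP in the gas phase in the series.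

Which other quantity changes from member to member along with the barrier? I will try one at a time. The reaction energy is my starting point. In rising order of the reaction energy in electronic energy between the separate, relaxed molecules of the two sides at ωB97M-V/def2-TZVP//B3LYP-D3(BJ)/def2-SVP in the gas phase: the ethyl member, -15.1 kcal/mol, and the propyl member, -15.0 kcal/mol, and the isobutyl member, -14.9 kcal/mol, about the same; the cyanomethyl member, -7.3 kcal/mol.

Now the saddle point. One convention for the bonds: by bond order is meant the Wiberg bond order in the IAO basis, by charge the IAO charge, at B3LYP-D3(BJ)/def2-SVP. The transition state is central in all four members.

I go to the bond to the leaving nitrogen, N5-N2. In rising order of the length of N5-N2 at the transition state: the cyanomethyl member, 2.16 Å; the ethyl member, 2.23 Å, and the propyl member, 2.23 Å, and the isobutyl member, 2.24 Å, about the same.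

Now C6-C7. In rising order of the share of its change in bond order that C6-C7 has made at the transition state: the ethyl member, 48%, and the isobutyl member, 48%, and the propyl member, 48%, about the same; the cyanomethyl member, 57%.

C6-N5 is the remaining distance. The optimised structures have C6-N5 at 2.02 Å at the transition state of the propyl member and C6-N5 at 2.03 Å at the transition state of the ethyl member. I also find C6-N5 at 2.05 Å at the transition state of the cyanomethyl member and C6-N5 at 2.02 Å at the transition state of the isobutyl member.

Then N2, the atom that goes off in the amine. The calculation has a charge of -0.13 e on N2 at the transition state of the propyl member and a charge of -0.12 e on N2 at the transition state of the ethyl member. Beside these stand a charge of -0.10 e on N2 at the transition state of the cyanomethyl member and a charge of -0.13 e on N2 at the transition state of the isobutyl member.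

One question is left: how far has each bond come? I return to the propyl member. C6-N5 has made 33% of its change in bond order at the transition state of the propyl member, and N5-N2 has made 76% of its change in bond order. The cyanomethyl member comes next. C6-N5 has made 32% of its change in bond order at the transition state of the cyanomethyl member, and N5-N2 has made 71% of its change in bond order. The ethyl and isobutyl members remain. At the transition state of the ethyl member, N5-N2 is further along than C6-C7. At the transition state of the isobutyl member, C6-C7 is less advanced than N5-N2.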